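`CC(=O)[C:3]#[N+:1][O-:8].C[C:5]#[C:9]CO`

Look at the bonds that have to be made: C3-C5 forms and O8-C9 forms, and nothing is broken outright. Here is the whole change with its labels: `CC(=O)[C:3]#[N+:1][O-:8].C[C:5]#[C:9]CO>>CC(=O)[c:3]1[n:1][o:8][c:9](CO)[c:5]1C`. One partner is `CC(=O)[C:3]#[N+:1][O-:8]`. Read it from left to right: an acetyl group hangs on C3, C3 is triply bonded to N1, N1 carries a formal positive charge, and O8 at the end carries the formal negative charge. The other partner is `C[C:5]#[C:9]CO`, an alkyne. C5 bears a methyl group, and C9 bears the hydroxymethyl group.

What does the product look like? It is `CC(=O)[c:3]1[n:1][o:8][c:9](CO)[c:5]1C`, a ring of five atoms as drawn, running C3, N1, O8, C9, C5 and back to C3. So the carbon end of one partner is joined to the methyl-bearing carbon of the alkyne, and the oxygen end is joined to the carbon with the hydroxymethyl group. The reacting atoms at the transition state form a ring of five atoms too. Inside that ring the multiple bonds of both partners give way, and you can read that off the drawing yourself.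

Now the open questions. Where on the path does the transition state lie? How high is it? Do the two new bonds close as a pair, or one and then the other? You have two new bonds of different kinds, one between two carbons and one between oxygen and carbon, so the last question is a real one.

Two conventions before we walk. For the bonds, by bond order is meant the Wiberg bond order in the IAO basis, by charge the IAO charge. For the energies, what follows is electronic energy at B3LYP-D3(BJ)/def2-SVP in the gas phase wherever nothing else is named, with each barrier counted from the complex of the two partners.

Start at the reactant end and ask where the top is. In the calculation the transition state lies at 20% of the stretch of the path in which the bonds change. How high is the top? The climb comes out as a 15.3 kcal/mol barrier in electronic energy above the complex of the two partners at B3LYP-D3(BJ)/def2-SVP in the gas phase. Beside it stands the second value, an 18.1 kcal/mol barrier in electronic energy above the complex of the two partners at ωB97M-V/def2-TZVP//B3LYP-D3(BJ)/def2-SVP in the gas phase.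

Now step just past the top and look at the two gaps that are to close, the one at the carbon end and the one at the oxygen end. How wide are they, and what bond orders go with them? The computed path shows that at 25% of the stretch of the path in which the bonds change the electronic energy at B3LYP-D3(BJ)/def2-SVP in the gas phase is 15.0 kcal/mol above the complex of the two partners, with C3-C5 at 2.17 Å (bond order 0.33), O8-C9 at 2.49 Å (0.18).

What do you watch next? Keep your eye on the same two distances and on the energy, and move on toward the product end. Ask yourself whether each contact now has the length of a bond you would draw with a line. There at 77% of that stretch the energy is -34.4 kcal/mol, with C3-C5 at 1.53 Å (bond order 1.04), O8-C9 at 1.84 Å (0.73).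

That leaves the question of sequence. Which of the two new bonds goes before the other? Followed from one end to the other, along the path C3-C5 changes before O8-C9.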